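Two bonds have to be made in `COC(=O)[c:7]1c(=O)o[cH:4][cH:6][cH:8]1.CCS[CH:1]=[CH2:2]>>CCS[C@@H:1]1[C@@H:4]2OC(=O)[C@@:7](C(=O)OC)([CH:8]=[CH:6]2)[CH2:2]1`: C7-C2 and C4-C1. The step drawn here, read from left to right, is a Diels-Alder reaction of a 2-pyrone with an alkene. The step as drawn breaks no bond, and four further bonds change their order. The pyrone ring holds five carbon atoms and one oxygen atom. From C7 it runs through the lactone carbonyl carbon to the ring oxygen, then on through C4, C6 and C8 back to C7. C7 bears a methyl ester group and no hydrogen, whereas C4, C6 and C8 each bear one hydrogen. C4 is the ring carbon bonded to the ring oxygen. Written with localised bonds, the ring has C7-C8 and C6-C4 as the double bonds of the diene, with C8-C6 as the single bond between them. The ends of this diene are C7 and C4. The alkene is ethyl vinyl sulfide, with C2-C1 as its double bond. C1 bears one hydrogen and the sulfur atom, which carries the ethyl group, and C2 is a methylene end. The ester-bearing end C7 bonds to the methylene end C2, and C4 bonds to the sulfur-bearing C1. C7-C8 drops to a single bond, C6-C4 drops to a single bond and C2-C1 drops to a single bond, while C8-C6 rises to a double bond. New in the product is a six-membered carbocycle of C7, C8, C6, C4, C1 and C2, in which the ring oxygen and the lactone carbonyl carbon link C4 to C7 and complete a bicyclic skeleton. C7 is now a quaternary carbon bearing the ester group, C4 bears the ring oxygen and one hydrogen, C1 bears the sulfur atom and one hydrogen, and C2 is a ring methylene. The drawn product has three stereocentres: C1, C4 and C7.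

Both barriers count from the separated molecules, at B3LYP-D3(BJ)/def2-SVP, with geometries and harmonic frequencies of that level, as ideal gases at 298.15 K and 1 atm each; in this class two molecules meet at the saddle point. The Gibbs free energy of activation is the electronic barrier plus the changes in zero-point energy and thermal enthalpy, plus the entropy term, which is minus the temperature times the change in entropy. 16.5 kcal/mol in electronic energy, 32.1 kcal/mol in free energy: a correction of +15.6 kcal/mol. By itself the entropy term is +14.8 kcal/mol: two molecules that moved freely are one unit at the saddle point, and that motion is now vibration. 34 reactions counted for the class: a median correction of +15.5 kcal/mol, four in five between +14.8 kcal/mol and +16.1 kcal/mol; here it lies inside that range. For a further reaction of the class: its electronic barrier plus 15.5 kcal/mol, margin 0.7 kcal/mol: enough in at least four of five counted reactions. This reaction's own sum, 32.0 kcal/mol, misses the computed 32.1 kcal/mol by 0.1 kcal/mol: inside the margin.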